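`CO[C:6]1=[CH:5][C@@H:3]([Si](C)(C)C)[C:1]1=O`

Start with what sits on the ring, and count its atoms as you go: C1, C6, C5 and C3, so a four-membered ring. C1 carries the carbonyl oxygen. C6 carries a methoxy group and is joined to C5 by the drawn double bond. C5 has one hydrogen. C3 is the one saturated carbon of the ring, and it holds a hydrogen and the trimethylsilyl group. C3 is also bonded to the carbonyl carbon C1, and that link closes the ring.

Here is the step as drawn: `CO[C:6]1=[CH:5][C@@H:3]([Si](C)(C)C)[C:1]1=O>>CO[C:6](/[CH:5]=[CH:3]/[Si](C)(C)C)=[C:1]=O`.

The step drawn here, read from left to right, is an electrocyclic ring opening of a cyclobutenone to a vinylketene.

What do you find on the right-hand side? The ring is gone. A chain now runs from the silyl group through C3 and C5 to C6, and the methoxy group stays on C6. C1 has become the central carbon of a ketene, with the oxygen on one side and C6 on the other. The silyl group and C6 stand trans across the new double bond.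

Which bonds differ between the two drawings? C1-C3 breaks. C5-C3 rises to a double bond. C6-C5 drops to a single bond. C1-C6 rises to a double bond. So one bond breaks, none forms, and the other three only change their order.

What would one expect from these structures alone? The forecaster reasoned that nothing would be transferred and that no intermediate would be needed, so the path should run in one stage. It pictured a single conrotatory twist coupled to the stretch of C1-C3. The forecaster argued that the silyl group on C3 should stabilise the electron deficiency developing there and so lower the barrier, but the premise is probably mistaken: a silyl group chiefly stabilises positive charge β to silicon, not on its own carbon. The forecaster also reasoned that the step should need stretching of C1-C3 and partial rotation, so the transition state should be central, neither reactant-like nor product-like.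

Now walk along the path with me, and keep two conventions in mind. For the energies, unless something else is named, an energy here is an electronic energy at B3LYP-D3(BJ)/def2-SVP in the gas phase, and a barrier is counted from the minimum at the reactant end of the path. For the bonds, the bond orders are of Wiberg's kind, in the IAO basis and the charges are IAO charges.

Your eye belongs on the one bond that breaks, because everything else in the step is a change of order. Pick a point on the climb and look at the distance between the two ring atoms that will part.

25% into the stretch of the path in which the bonds change, the electronic energy at B3LYP-D3(BJ)/def2-SVP in the gas phase stands at 16.9 kcal/mol above the minimum at the reactant end of the path; C1-C3 is 1.79 Å long (bond order 0.79).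

Keep going up. Where does the summit lie? The transition state lies at 60% of the stretch of the path in which the bonds change. As to its place on the path, the blind forecast that the transition state would be central does not hold: judged by how far the bond changes have come, the transition state is late.

How high is that summit? The calculation arrives at a 29.2 kcal/mol barrier in electronic energy above the minimum at the reactant end of the path at B3LYP-D3(BJ)/def2-SVP in the gas phase. Right beside it stands a 32.9 kcal/mol barrier in electronic energy above the minimum at the reactant end of the path at ωB97M-V/def2-TZVP//B3LYP-D3(BJ)/def2-SVP in the gas phase. On the height, the blind forecast of 26.0 kcal/mol for the barrier in electronic energy above the minimum at the reactant end of the path at B3LYP-D3(BJ)/def2-SVP in the gas phase came out 3.2 kcal/mol too low.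

And the shape of the whole profile? The blind forecast that the path would run in one stage holds: the path has a single stage.

Now cross the summit and stay with the same two atoms. Set the distance and the bond order at the next point against those you saw on the climb, and judge the change for yourself.

75% into the stretch of the path in which the bonds change, the electronic energy at B3LYP-D3(BJ)/def2-SVP in the gas phase stands at 26.5 kcal/mol above the minimum at the reactant end of the path; C1-C3 is 2.37 Å long (bond order 0.21). At 75% of that stretch the path is not yet at its end: the energy there lies 16.9 kcal/mol above the minimum at the product end of the path. The step as a whole carries a 9.6 kcal/mol reaction energy in electronic energy between the minima at the two ends of the path at B3LYP-D3(BJ)/def2-SVP in the gas phase.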